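`C[C:4]#[N+:3][CH2-:6].N#CC[CH:2]=[CH2:1]>>C[C:4]1=[N:3][CH2:6][C@H:2](CC#N)[CH2:1]1`

`C[C:4]#[N+:3][CH2-:6].COC(=O)[CH:2]=[CH2:1]>>COC(=O)[C@@H:2]1[CH2:6][N:3]=[C:4](C)[CH2:1]1`

Taken from left to right as drawn, each of the two reactions is a 1,3-dipolar cycloaddition of a nitrile ylide to an alkene.

The two reactions differ in one group, the one on C2: a cyanomethyl group in the cyanomethyl member, a methoxycarbonyl group in the methoxycarbonyl member. On the left-hand side of each reaction stand two molecules. One is the nitrile ylide, the same in both members: N3 carries a positive formal charge and is joined by a triple bond to C4, which bears a methyl group, and by a single bond to the methylene carbon C6, which carries a negative formal charge. The other is the alkene, with the double bond C1-C2; C1 is a terminal methylene carbon and C2 bears the varied group. On the right-hand side stands one molecule, a five-membered ring that holds one nitrogen atom and no formal charges. Two bonds are new on that side in both members, C4-C1 and C6-C2. C1-C2 drops to a single bond, and the carbon-nitrogen triple bond of the ylide is drawn there as a carbon-nitrogen double bond. The varied group stands on C2 on both sides, so it sits on an atom whose bonds change. In the methoxycarbonyl member its carbonyl carbon is bonded to C2; in the cyanomethyl member a methylene carbon lies between C2 and the cyano group.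

One definition serves both members: right-hand side less left-hand side, taken between the separate, relaxed molecules of the two sides; only the kind of energy changes; level and medium stay B3LYP-D3(BJ)/def2-SVP and the gas phase; lower means further towards the negative; at 1.0 kcal/mol or less apart, two reaction energies are too close to call; the structures of reactants and products were optimised once, at B3LYP-D3(BJ)/def2-SVP, and their harmonic frequencies come from that level too; in the zero-point-corrected energy each molecule's electronic energy is raised by the zero-point energy of its harmonic vibrations.

The cyanomethyl member has a reaction energy of -73.4 kcal/mol in electronic energy, the methoxycarbonyl member one of -71.8 kcal/mol; the difference comes to 1.6 kcal/mol, and the lower value belongs to the cyanomethyl member.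

For the reaction energy in the zero-point-corrected energy the calculation returns -67.3 kcal/mol for the cyanomethyl member and -66.1 kcal/mol for the methoxycarbonyl member: the cyanomethyl member is lower in reaction energy by 1.2 kcal/mol.

Run the methoxycarbonyl member's reaction forwards and the cyanomethyl member's backwards, on paper: the energy of that exchange is the methoxycarbonyl member's reaction energy less the cyanomethyl member's.

As the kind of energy changes, the cyanomethyl member's reaction energy shifts by +6.1 kcal/mol, the methoxycarbonyl member's by +5.7 kcal/mol; the difference between the two changes by 0.4 kcal/mol, from +1.6 kcal/mol to +1.2 kcal/mol.

For this class the count runs over 328 pairs, which draw on 315 reactions: one reaction energy shifts by 6.1 kcal/mol and a pair's difference by 0.2 kcal/mol (median sizes); in eight pairs out of ten the difference changes by 0.4 kcal/mol at most; a lower member can be named in electronic energy in 225 pairs: in the zero-point-corrected energy the same member is lower in 219, the other in none, and the call is too close in 6; this pair was itself counted for the class.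

If a pair is a new one of this class, no correction is applied: the difference in electronic energy is taken over in the zero-point-corrected energy, and eight times out of ten that misses by 0.4 kcal/mol or less; of the 225 ranked pairs the ranking survives in 219; for a single reaction energy the median shift is 6.1 kcal/mol: at least twice a difference's 0.2 kcal/mol; whether the harmonic treatment is right in itself, these counts do not say.

The rule, applied to this pair, misses by 0.4 kcal/mol, within the 0.4 kcal/mol allowed; and the cyanomethyl member keeps the lower reaction energy from electronic energy to the zero-point-corrected energy.

How often such an estimate holds was counted on some computed cases of the class; for further cases it may hold less often.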